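In `C[S:8](C)=O.N#Cc1cccc([C:6](=[O:2])[O:4][OH:9])c1>>C[S:8](C)(=O)=[O:9].N#Cc1cccc([C:6]([OH:2])=[O:4])c1` the bonds to make are S8-O9 and H9-O2, and the bonds to break are O9-H9 and O9-O4. The step drawn here, read from left to right, is an oxidation of a sulfoxide to a sulfone by a peracid. The barrier is computed for the neutral sulfoxide and the neutral peracid in the gas phase, so it gives no rate, and this step alone does not show how a sulfoxide compares with its sulfide. The sulfoxide `C[S:8](C)=O` is dimethyl sulfoxide: S8 carries two methyl groups and one oxygen, drawn with a double bond. The peracid `N#Cc1cccc([C:6](=[O:2])[O:4][OH:9])c1` is a benzene ring with two groups on it, a cyano group and the peracid group, and one ring carbon stands between the two carbons that hold them. In the peracid group the ring bears C6, which has a double bond to O2 and a single bond to O4. O4 is joined by a single bond to O9, and O9 carries H9. That makes a chain of C6, O4, O9 and H9, with O2 on the same carbon as O4. O9 is the atom that changes partners: it starts with bonds to O4 and H9 and ends with its one bond to S8. H9 passes to O2, and with that C6-O2 drops to a single bond while O4-C6 rises to a double bond. In the products S8 bears two methyl groups and two oxygens, O9 being the new one, drawn with a double bond, and the acid has O2 as its hydroxyl oxygen and O4 as its carbonyl oxygen. Electronic energies in the gas phase, barriers from the separated molecules; both levels on geometries from B3LYP-D3(BJ)/def2-SVP. From B3LYP-D3(BJ)/def2-SVP to B3LYP-D3(BJ)/def2-TZVP this step's barrier goes from 3.7 kcal/mol to 4.3 kcal/mol: by +0.6 kcal/mol. Of its class 44 steps are computed alike: for them that move has a median of +1.0 kcal/mol, and eight of ten lie between +0.3 kcal/mol and +1.9 kcal/mol: this step lies inside that span. The barrier at B3LYP-D3(BJ)/def2-TZVP of a next step computed alike is estimated by its barrier at B3LYP-D3(BJ)/def2-SVP with the class's median added, give or take 0.9 kcal/mol: eight of ten or more of the counted steps lay inside. Left as it stands, this step's 3.7 kcal/mol at B3LYP-D3(BJ)/def2-SVP lies 0.6 kcal/mol from its barrier at B3LYP-D3(BJ)/def2-TZVP; the class's median added gives a sum of 4.7 kcal/mol, 0.4 kcal/mol away: within the allowance. This step is one of the 44 steps counted.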